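Read the structures as drawn: `c1ccc(cc1)CNc1c(nc2n1cc(C)cc2)-c1ncc[c:7](c1)[Cl:6].c1ccc[c:9]([O-:5])c1>>c1[c:7]([O:5][c:9]2ccccc2)ccnc1-c1c(NCc2ccccc2)n2cc(ccc2n1)C.[Cl-:6]`. The substrate holds a pyridine ring. C7 on that ring bears Cl6, both ring neighbours of C7 carry hydrogen, and the ring nitrogen stands para to C7. The fused ring system is attached meta to C7, on a ring carbon next to that nitrogen. In the phenoxide, O5 carries the negative charge and is bonded to C9 of a benzene ring. Between the two sides, C7-O5 is the new bond and C7-Cl6 breaks, and Cl6 appears as chloride.

As drawn, the step is an attack by an anion on a halogen-bearing aromatic carbon.

How high is the saddle point of this step? Is that one number or several, and to which kind of energy and which zero does each number belong?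

Energies need a setting: values are gas-phase electronic energy, counted from the separate molecules, if nothing else is said. The energies and geometries were taken from a neural network potential named OrbMol v2. The saddle point of this step comes out with a barrier of 3.2 kcal/mol in electronic energy above the isolated molecules. The path was traced from a single initial conformer.

What becomes of that number in another kind of energy? Free energy is the kind to place beside it. Low modes after Grimme means that the entropy of each vibration lies between that of a harmonic oscillator and that of a free rotor, closer to the rotor the softer the vibration, while zero-point energy and enthalpy stay harmonic. For the same saddle point, the calculation returns a barrier of 17.1 kcal/mol in free energy (low modes treated after Grimme, 298 K, 1 atm) above the separated molecules. Put as a shift, the barrier counted from the separate molecules goes up by 13.9 kcal/mol when free energy takes the place of electronic energy.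

So far the count rests on the two molecules apart. What does the other zero for two partners give? Back in electronic energy, the saddle point has a barrier of 22.3 kcal/mol in electronic energy above the complex of both partners. Put as a gap between the zeros, from the two partners' complex the electronic barrier is 19.1 kcal/mol higher than from the separate molecules. The free-energy counterpart is a barrier of 22.9 kcal/mol in free energy above the two partners' complex.

What lies on the product side, with the aryl ether and chloride?

This step has a -17.6 kcal/mol reaction energy in electronic energy between the minima at either end, where the products lie together as one complex (a count from the complex of the reactants, not from the isolated molecules). The potential approximates ωB97M-V in def2-TZVPD. To agree with DFT on like steps, the energy of the saddle point was lowered by three tenths of a kcal/mol.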